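`C[C:1](=[O:3])[SiH:5](C)C>>C[C:1][O:3][SiH:5](C)C`

`C[SiH:5](C)[C:1](c1ccncc1)=[O:3]>>C[SiH:5](C)[O:3][C:1]c1ccncc1`

Read from left to right, both reactions drawn here are of one class: each is a 1,2-shift of silicon from carbon to oxygen in an acylsilane.

One group separates the two structures: the substituent on C1 is a methyl group in the methyl member and a 4-pyridyl group in the 4-pyridyl member. This group is bonded directly to C1, an atom that loses a bond in the reaction as drawn. The pyridine ring of the 4-pyridyl group has six ring atoms, one of them nitrogen, and that nitrogen stands opposite the ring carbon that carries the carbonyl group. In each reactant, C1 is doubly bonded to O3 and singly bonded to Si5. Si5 carries two methyl groups and one hydrogen atom, identically in the methyl member and the 4-pyridyl member. In both reactions the Si5-O3 bond forms, the Si5-C1 bond breaks, and the C1-O3 bond drops to a single bond. The two methyl groups and the hydrogen atom stay on Si5, and the varied group stays on C1. Each product is a siloxycarbene: C1 ends with two bonds, one to the varied group and one to O3, and O3 bridges C1 and Si5.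

Either member's barrier starts from the reactant at its lowest located minimum; every barrier below is an electronic energy in the gas phase; which barrier is the lower is said only for gaps over 1.0 kcal/mol; both levels are asked on one set of geometries, optimised at B3LYP-D3(BJ)/def2-SVP. At B3LYP-D3(BJ)/def2-SVP the barrier is 35.6 kcal/mol for the methyl member and 37.3 kcal/mol for the 4-pyridyl member; the gap is 1.7 kcal/mol, and the lower barrier is the methyl member's. At ωB97M-V/def2-TZVP, the methyl member has a barrier of 28.9 kcal/mol and the 4-pyridyl member one of 30.4 kcal/mol: the methyl member has the lower one, by 1.5 kcal/mol. Going from B3LYP-D3(BJ)/def2-SVP to ωB97M-V/def2-TZVP, the barrier of the methyl member moves by -6.7 kcal/mol, that of the 4-pyridyl member by -6.9 kcal/mol; taken as the 4-pyridyl member's barrier less the methyl member's, the gap is +1.7 kcal/mol at B3LYP-D3(BJ)/def2-SVP and +1.5 kcal/mol at ωB97M-V/def2-TZVP, a move of 0.2 kcal/mol. With 98 pairs of 80 reactions of this class counted, barriers move by 6.8 kcal/mol in the median, gaps by 0.5 kcal/mol, each taken without its sign; in eight of ten pairs the gap moves by 1.0 kcal/mol at most; where the gap is called at B3LYP-D3(BJ)/def2-SVP, in 60 pairs, the order holds at ωB97M-V/def2-TZVP in 54, turns in none and is too close to call in 6; this pair is among those counted. With a further pair of the class in view, the gap at ωB97M-V/def2-TZVP is estimated as the gap at B3LYP-D3(BJ)/def2-SVP, plus or minus 1.0 kcal/mol in eight cases of ten; the barriers themselves move at least twice as far: 6.8 kcal/mol in the median against 0.5 kcal/mol; none of these numbers says how accurate either level is. With 0.2 kcal/mol, the move of this pair's gap lies within the 1.0 kcal/mol that eight of ten keep; and the order stands: the lower barrier is the methyl member's at B3LYP-D3(BJ)/def2-SVP and at ωB97M-V/def2-TZVP.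

How often such an estimate holds was counted on some computed cases of the class; for further cases it may hold less often.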